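`C[C:3]#[N+:8][CH2-:1].C[C:4]#[C:2]c1ccccc1>>C[C:3]1=[N:8][CH2:1][C:2](c2ccccc2)=[C:4]1C`

`C[C:3]#[N+:8][CH2-:1].CC[C:2]#[C:4]C>>CC[C:2]1=[C:4](C)[C:3](C)=[N:8][CH2:1]1`

Taken from left to right as drawn, each of the two reactions is a 1,3-dipolar cycloaddition of a nitrile ylide to an alkyne.

Same in both reactions: the nitrile ylide `[CH2-:1][N+:8]#[C:3]C` stands on the left-hand side. N8 carries a formal positive charge, the methylene carbon C1 a formal negative one, and C3 is the other end of the carbon-nitrogen triple bond at N8. The partner on that side is an alkyne with a methyl group on C4 and the varied group on C2: `C[C:4]#[C:2]c1ccccc1` in the phenyl member, `C[C:4]#[C:2]CC` in the ethyl member. The right-hand side is one molecule with a five-membered ring and no formal charges: `C[C:3]1=[N:8][CH2:1][C:2](c2ccccc2)=[C:4]1C` in the phenyl member, `CC[C:2]1=[C:4](C)[C:3](C)=[N:8][CH2:1]1` in the ethyl member. Round the ring the atoms are C3, N8, C1, C2, C4. Two bonds form, C3-C4 and C1-C2, and none breaks. The alkyne's triple bond C4-C2 is a double bond on the right-hand side, and the carbon-nitrogen triple bond is a double bond there as well. The one group that is changed is a phenyl group in the phenyl member and an ethyl group in the ethyl member. On each side it sits directly on C2, an atom whose bonds change: an alkyne carbon on the left-hand side, a ring carbon bonded to C1 and C4 on the right-hand side.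

Either member's reaction energy is a difference between the separate, relaxed molecules of the two sides: right-hand side less left-hand side; a difference of 1.0 kcal/mol or less is too close to call; above that, the lower reaction energy is the more negative or less positive one; the reaction energies compared come from the single level B3LYP-D3(BJ)/def2-SVP, for the gas phase; reactants and products keep the structures optimised at B3LYP-D3(BJ)/def2-SVP, where their harmonic frequencies are computed as well; free energy is meant at 298.15 K, with each molecule as an ideal gas at 1 atm; a product that is one molecule has less free motion than the two reactants had, and only the free energy counts that loss of entropy.

In electronic energy the phenyl member shows a reaction energy of -90.8 kcal/mol, the ethyl member one of -90.7 kcal/mol; the two differ by 0.1 kcal/mol: too close to call.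

In free energy the reaction energy of the phenyl member is -69.4 kcal/mol and that of the ethyl member -70.9 kcal/mol; the difference comes to 1.5 kcal/mol, and the lower value belongs to the ethyl member.

The difference, the ethyl member's reaction energy less the phenyl member's, is itself a reaction energy: that of a formal exchange, the ethyl member's reaction run forwards and the phenyl member's run backwards.

The step from electronic energy to free energy changes the reaction energy of the phenyl member by +21.4 kcal/mol and that of the ethyl member by +19.8 kcal/mol; with its sign, the difference is +0.1 kcal/mol before and -1.5 kcal/mol after the change, 1.6 kcal/mol apart.

Within the class (330 counted pairs from 305 reactions), a pair's difference changes by a median of 0.4 kcal/mol, against 19.2 kcal/mol for a reaction energy alone, both as sizes; in eight pairs out of ten the change is 0.8 kcal/mol or less; for the 193 pairs that can be ranked in electronic energy, the ranking in free energy is the same in 169, reversed in none and too close to call in 24; the pairs counted for the class include this pair.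

On a further pair from this class, no correction is applied: the difference in electronic energy is taken over in free energy, and eight times out of ten that misses by 0.8 kcal/mol or less; the lower member stays the lower in 169 of 193 pairs that can be ranked; one reaction energy alone shifts by 19.2 kcal/mol in the median, at least double the 0.4 kcal/mol of a difference; agreement between the two settings is counted; the accuracy of the harmonic treatment is a separate matter.

Carried over unchanged, this pair's difference would be off by 1.6 kcal/mol, outside the 0.8 kcal/mol allowed; in electronic energy no lower member can be named, while in free energy the ethyl member lies lower.

How often such an estimate holds was counted on some computed cases of the class; for further cases it may hold less often.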